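`C[Si](C)(C)[N:9]=[N+:8]=[N-:5].Cl[C:3]#[CH:1]`

Two bonds have to be made: N9-C3 forms and N5-C1 forms. Nothing is broken outright, and that is worth checking against the structures. The azide is `C[Si](C)(C)[N:9]=[N+:8]=[N-:5]`; N9 carries the trimethylsilyl group, N8 is the central nitrogen with the formal positive charge, and N5 is the terminal nitrogen with the formal negative charge. The alkyne is `Cl[C:3]#[CH:1]`; C3 bears the chlorine and C1 bears the hydrogen. The product is `C[Si](C)(C)[n:9]1[n:8][n:5][cH:1][c:3]1Cl`, a ring of five atoms in which the silyl group and the chlorine stand on neighbouring ring atoms, N9 and C3. The triple bond C3-C1 drops in the drawing to a ring bond, and the two nitrogen-nitrogen links N9-N8 and N8-N5 stay in place as ring bonds.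

So much can be read from the drawings. What has to be known beyond them? Where on the path does the transition state lie? How long are the two new bonds there, and has one of them come further than the other? Do the bonds change in a single sweep or in separate episodes? How high is the barrier, and does the answer depend on the method that is asked?

None of this can be discussed until the terms are fixed. For the energies, the level is B3LYP-D3(BJ)/def2-SVP in the gas phase and the energies are given in electronic energy, unless something else is named; a barrier is counted from the complex of the two partners. For the bonds, by bond order is meant the Wiberg bond order in the IAO basis.

The first thing to look at is the top of the path. There the reacting atoms form a ring of five atoms: N9, N8, N5, C1 and C3. What matters in that ring is the pair of gaps that must close, one at the chlorine-bearing carbon and one at the hydrogen-bearing carbon. In the calculation, 30% into the stretch of the path in which the bonds change, the electronic energy at B3LYP-D3(BJ)/def2-SVP in the gas phase stands at 21.1 kcal/mol above the complex of the two partners; N9-C3 is 2.14 Å long (bond order 0.30), N5-C1 is 2.20 Å long (0.30). As for the location of the summit, the transition state comes at 30% of the stretch of the path in which the bonds change, and judged by how far the bond changes have come, the transition state is early.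

A sceptic then asks whether the two unlike ends of the alkyne are treated unequally. On that point, at the transition state, N9-C3 and N5-C1 are about equally far along. The midpoint of each new bond can be asked for as well: N9-C3 is half changed at 53% of the stretch of the path in which the bonds change, and N5-C1 is half changed at 55% of that stretch. On the question of episodes, along the path the bonds change in one stage.

Now the height. The path's own summit corresponds to a 21.1 kcal/mol barrier in electronic energy above the complex of the two partners at B3LYP-D3(BJ)/def2-SVP in the gas phase. One method alone is one opinion. A second method returns a 25.2 kcal/mol barrier in electronic energy above the complex of the two partners at ωB97M-V/def2-TZVP//B3LYP-D3(BJ)/def2-SVP in the gas phase.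

What remains is the product end. The thing to inspect there is whether the two gaps have become ring bonds, and where the energy stands once they have. Near the end of the path, 98% into the stretch of the path in which the bonds change, the electronic energy at B3LYP-D3(BJ)/def2-SVP in the gas phase stands at 55.2 kcal/mol below the complex of the two partners; N9-C3 is 1.44 Å long (bond order 1.17), N5-C1 is 1.46 Å long (1.24).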